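The reaction is `N/[N:1]=[CH:3]/[CH3:4].[H]/[N:6]=[N:2]\[H]>>N[N:1]([NH:2][NH2:6])[CH:3]=[CH2:4]`. In the hydrazone `[CH3:4]/[CH:3]=[N:1]/N`, N1 carries an amino group and is doubly bonded to C3. C3 bears a methyl group whose carbon is C4, and H4 is one of the methyl hydrogens. The second molecule, the diazene `[H]/[N:6]=[N:2]\[H]`, consists of N2 and N6 joined by a double bond, each nitrogen carrying one hydrogen. In the product `[CH2:4]=[CH:3][N:1](N)[NH:2][NH2:6]`, N1 is bonded to three heavy atoms: the amino nitrogen, N2 and the vinyl carbon C3. Two bonds form, N1-N2 and N6-H4, and one bond, C4-H4, breaks. As drawn, C3-C4 rises to a double bond, N1-C3 drops to a single bond, and N2-N6 drops to a single bond. The atoms H4, C4, C3, N1, N2 and N6 close a ring of six atoms at the transition state.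

The forecaster reasoned, mistakenly, that the amino group on N1 pushes electron density onto that nitrogen; in a hydrazone that group's π donation goes mainly to the carbon, C3. It reasoned from that mistaken premise that N1 would attack the diazene as a nucleophile. From this polarity the forecaster expected the bond between N1 and N2 to change first, with positive charge expected on N1 and negative charge expected on N6. Only then would H4 move across to N6, which the forecaster pictured as basic by that point. The forecaster expected the charge separation to be large, so the path should run in two stages: nitrogen-nitrogen bonding, then hydrogen transfer. Averaging a nitrogen-nitrogen bond thought to be advanced against a carbon-hydrogen bond thought to be only starting to stretch, the forecaster judged that the transition state would be central. The forecaster thought that breaking a methyl carbon-hydrogen bond would be costly. It thought that the nucleophilic hydrazone and the reactive diazene should bring that cost down, and it guessed its barrier accordingly.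

Two conventions are needed to follow the path. For the energies, the level is B3LYP-D3(BJ)/def2-SVP in the gas phase and the energies are given in electronic energy, unless something else is named; a barrier is counted from the complex of the two partners. For the bonding, bond orders are Wiberg bond orders in the IAO basis and charges are IAO charges.

The place to start is the reactant end of the stretch, where the things to look at are the distance from H4 to N6 and the gap between N1 and N2: at 2% of the stretch of the path in which the bonds change the electronic energy at B3LYP-D3(BJ)/def2-SVP in the gas phase is 10.4 kcal/mol above the complex of the two partners, with N6-H4 at 1.93 Å (bond order 0.05), N1-N2 at 2.52 Å (0.04), C4-H4 at 1.11 Å (0.88). Next comes the position of H4 between its two heavy-atom partners. For the bond to carbon, C4-H4 reaches half of its change at 27% of the stretch of the path in which the bonds change; for the bond to nitrogen, N6-H4 reaches half of its change at 28% of that stretch.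

The top of the profile follows, and again the three changing bonds are the ones to inspect: at 34% of the stretch of the path in which the bonds change the electronic energy at B3LYP-D3(BJ)/def2-SVP in the gas phase is 34.7 kcal/mol above the complex of the two partners, with N6-H4 at 1.14 Å (bond order 0.66), N1-N2 at 2.32 Å (0.25), C4-H4 at 1.64 Å (0.24). The remaining question is where the nitrogen-nitrogen bond closes. In the calculation, N1-N2 reaches half of its change at 60% of the stretch of the path in which the bonds change. Along the path C4-H4 changes before N1-N2.

As to the sequence of the two forming bonds, the blind forecast that N1-N2 would change before N6-H4 along the path does not hold: along the path N1-N2 lags behind N6-H4. On the shape of the path, the forecast that the path would run in two stages does not hold: along the path the bonds change in one stage. The forecast that the transition state would be central holds: judged by how far the bond changes have come, the transition state is central.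

The height of the climb comes out as a barrier of 34.7 kcal/mol in electronic energy above the complex of the two partners at B3LYP-D3(BJ)/def2-SVP in the gas phase. A single-point energy on the same geometries gives a barrier of 44.4 kcal/mol in electronic energy above the complex of the two partners at ωB97M-V/def2-TZVP//B3LYP-D3(BJ)/def2-SVP in the gas phase. For the barrier, the blind forecast of 24.0 kcal/mol for the barrier in electronic energy above the complex of the two partners at B3LYP-D3(BJ)/def2-SVP in the gas phase lies 10.7 kcal/mol under the calculated value.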